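In the reaction `[C-:9]#[O+:4].[H]/N=[C:8](\C=C)[NH:6]O>>[H]/N=[C:8](\C=C)[C:9](=[O:4])[NH:6]O`, C9-C8 and N6-C9 have to be made and N6-C8 has to be broken. In this step a carbon-carbon bond forms, a carbon-nitrogen bond forms, a carbon-nitrogen bond breaks and a carbon-oxygen triple bond becomes a double bond; the steps of its class, steps that start from two molecules, taken from a public data set and computed anew, all share this pattern of bonds between the same elements. For the class it counts which bonds change and which of them share an atom, nothing else in the molecules; no member has more than 10 non-hydrogen atoms. One reactant is carbon monoxide, `[C-:9]#[O+:4]`, a molecule of two atoms in which C9 carries the formal negative charge and O4 the formal positive charge. C9 has O4 as its sole neighbour. The other reactant, `[H]/N=[C:8](\C=C)[NH:6]O`, is an open chain of six non-hydrogen atoms with no formal charges. Its carbon C8 has three neighbours: an imine nitrogen joined to it by a double bond and bearing one hydrogen, a vinyl group, and N6. N6 is joined to C8 by a single bond and also bears one hydrogen and a hydroxyl group. The reacting atoms of the two molecules are therefore C9 on one side and the directly bonded pair C8 and N6 on the other. At the saddle point, three of the four labelled atoms form a ring and the other lies outside it. The product, `[H]/N=[C:8](\C=C)[C:9](=[O:4])[NH:6]O`, has one carbon atom, C9, between C8 and N6, and it is neutral at every atom. C9 is now a carbonyl carbon, with a double bond to O4 and single bonds to C8 and N6. C8 bears C9 in the place of N6, and N6 bears C9 in the place of C8. Electronic energies in the gas phase, barriers from the separated molecules; both levels on geometries from B3LYP-D3(BJ)/def2-SVP. The barrier of this step: 63.1 kcal/mol at B3LYP/def2-SVP; 59.7 kcal/mol at B3LYP-D3(BJ)/def2-SVP; the move, -3.4 kcal/mol. Its class, 68 steps computed alike, has a median of -3.4 kcal/mol for that change, with eight of ten from -4.0 kcal/mol to -2.9 kcal/mol: this step lies inside that span. A next step of this class computed alike: its barrier at B3LYP/def2-SVP plus the class's median, give or take 0.6 kcal/mol, is what to expect at B3LYP-D3(BJ)/def2-SVP: it held in eight of ten or more of these steps. With nothing added this step's barriers at B3LYP/def2-SVP and at B3LYP-D3(BJ)/def2-SVP lie 3.4 kcal/mol apart; adding the median gives 59.7 kcal/mol and leaves 0.0 kcal/mol: within the allowance. This step belongs to the 68 steps counted.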